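In `C/[CH:4]=[CH:7]/[CH2:9][CH2:2]/[CH:3]=[CH:5]/c1ccccc1`, a methyl group sits on C4 and a phenyl ring on C5, and these two carbons are the outer ends of the reacting chain. C4 is doubly bonded to C7, C5 is doubly bonded to C3, and both double bonds are drawn trans. Between the two alkene units lies a pair of methylene carbons, C9 and C2, which carry nothing but hydrogen. C7 and C3 each carry one hydrogen and no other group. The methyl group and the phenyl ring thus stand directly on reacting atoms, and the four inner atoms of the chain bear no substituent.

Six atoms take part in the reaction: C4, C7, C9, C2, C3 and C5. At the transition state they form a ring of six atoms with a boat shape. C4-C5 forms and C9-C2 breaks. In the same step, C7-C9 rises to a double bond and C2-C3 rises to a double bond, and C4-C7 drops to a single bond and C3-C5 drops to a single bond.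

The product is `C[C@@H:4]([CH:7]=[CH2:9])[C@H:5](c1ccccc1)[CH:3]=[CH2:2]`, again an open-chain diene, with a rearranged skeleton. C4 bears the methyl group, one hydrogen and a vinyl group made up of C7 and C9. C5 bears the phenyl ring, one hydrogen and a vinyl group made up of C3 and C2. C9 and C2, once neighbours at the centre of the chain, are now the methylene ends of these two vinyl groups. The methyl group and the phenyl ring therefore sit on neighbouring carbons, and each of these carbons is a stereocentre with the configuration as drawn.

For this reaction's class there is a card, counted over 34 reactions that we computed ourselves; as drawn, each is a Cope rearrangement, and each has a path that joins its two ends; all of them are computed here along the path that passes through a boat-shaped saddle point, and start from a 1,6-disubstituted 1,5-diene. The level is ωB97M-V/def2-TZVP//B3LYP-D3(BJ)/def2-SVP in the gas phase, the energies are electronic, and a barrier counts from the minimum at the reactant end of the path. On the card the middle eight tenths of the barriers run from 45.8 kcal/mol to 49.7 kcal/mol, around a median of 47.8 kcal/mol. Tried on its own members, each left out in turn, the median of the others misses the calculated barrier by 1.5 kcal/mol on the mean; 68% of these estimates lie within two kcal/mol. This reaction's own estimate, made without it, is 48.0 kcal/mol. Calculated, the barrier is 47.4 kcal/mol. That lies inside the span of the card's middle eight tenths. The estimate came out 0.6 kcal/mol too high, a miss smaller than the card's mean error of 1.5 kcal/mol. At the saddle point, C4-C5 measures 2.28 Å to 2.35 Å in eight of ten of the card's reactions, 2.31 Å by the card's estimate and 2.34 Å in the calculation; C9-C2 measures 2.31 Å to 2.44 Å in eight of ten of the card's reactions, 2.37 Å by the card's estimate and 2.43 Å in the calculation. By how far its bonds have changed, this is a central transition state.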